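`C1CC(/[CH:3]=[S+:9]/[O-:1])C1.FC(F)(F)[C:8]#[CH:4]`

Let us begin with the ring in which the bonds change: at the transition state the reacting atoms C3, S9, O1, C4 and C8 form a ring of five atoms. Here is the step as drawn: `C1CC(/[CH:3]=[S+:9]/[O-:1])C1.FC(F)(F)[C:8]#[CH:4]>>FC(F)(F)[C:8]1=[CH:4][O:1][S:9][C@H:3]1C1CCC1`. The step drawn here, read from left to right, is a 1,3-dipolar cycloaddition of a sulfine (a thiocarbonyl oxide) to an alkyne.

Let us read the left-hand side with care. In the sulfine, C3 carries one hydrogen and a cyclobutyl group and is doubly bonded to S9. S9 carries the formal positive charge, and O1, singly bonded to S9, carries the formal negative charge. In the alkyne, C8 and C4 are joined by a triple bond; C8 bears the trifluoromethyl group and C4 bears a hydrogen.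

Now the right-hand side. The atoms of both partners are closed into one ring, in which C3 is bonded to S9 and C8, and O1 is bonded to S9 and C4. The cyclobutyl group stays on C3, the trifluoromethyl group stays on C8, and the formal charges are gone. Two bonds form, C3-C8 and O1-C4. C3-S9 drops to a single bond. C8-C4, a triple bond on the left, is a double bond on the right. Notice which ends are joined: the carbon of the sulfine goes to the carbon bearing the trifluoromethyl group, and the oxygen of the sulfine goes to the carbon bearing the hydrogen.

That leaves us some questions for the whiteboard. How high is the barrier? Where on the path does the transition state lie? Do C3-C8 and O1-C4 change together or one after the other? How many stages does the path have?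

We need a common footing for the answers. What follows is electronic energy at B3LYP-D3(BJ)/def2-SVP in the gas phase wherever nothing else is named, with each barrier counted from the complex of the two partners. By bond order is meant the Wiberg bond order in the IAO basis, by charge the IAO charge.

We now walk the path from the reactant end, with our eyes on the two distances C3-C8 and O1-C4 and on their bond orders. We stop on the climb, where at 24% of the stretch of the path in which the bonds change the electronic energy at B3LYP-D3(BJ)/def2-SVP in the gas phase is 11.6 kcal/mol above the complex of the two partners, with C3-C8 at 2.49 Å (bond order 0.15), O1-C4 at 2.22 Å (0.19).

Next we go to the saddle point. Where on the path do we find it? The transition state lies at 38% of the stretch of the path in which the bonds change. Judged by how far the bond changes have come, the transition state is early. The calculation assigns this saddle point a barrier of 13.6 kcal/mol in electronic energy above the complex of the two partners at B3LYP-D3(BJ)/def2-SVP in the gas phase. Right beside it we write a barrier of 21.4 kcal/mol in electronic energy above the complex of the two partners at ωB97M-V/def2-TZVP//B3LYP-D3(BJ)/def2-SVP in the gas phase.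

Now we turn to the two new bonds, C3-C8 and O1-C4, in that same structure. At the transition state, O1-C4 and C3-C8 are about equally far along. On the board we add a mark for each of them: C3-C8 reaches half of its change at 54% of the stretch of the path in which the bonds change, and O1-C4 reaches half of its change at 53% of that stretch. And the stages of the path? The path runs in one stage.

Past the saddle point we look once more at the same two distances and their bond orders. We stop again where at 48% of the stretch of the path in which the bonds change the electronic energy at B3LYP-D3(BJ)/def2-SVP in the gas phase is 11.9 kcal/mol above the complex of the two partners, with C3-C8 at 2.23 Å (bond order 0.42), O1-C4 at 1.93 Å (0.49). At 48% of that stretch the path is not yet at its end: the energy there lies 79.3 kcal/mol above the minimum at the product end of the path. The calculation gives a reaction energy in electronic energy between the minima at the two ends of the path at B3LYP-D3(BJ)/def2-SVP in the gas phase that comes to -67.4 kcal/mol. Oxidised sulfur needs a larger basis than def2-SVP. With the geometries unchanged, a better level, ωB97M-V/def2-TZVP, gives this step a reaction energy of -57.0 kcal/mol.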